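`CCC/[C:1](=[N:8]\C)[O:4][c:2]1ccccc1>>CCC[C:1]([N:8](C)[c:2]1ccccc1)=[O:4]`

`C/[N:8]=[C:1](\CC#N)[O:4][c:2]1ccccc1>>C[N:8]([C:1](CC#N)=[O:4])[c:2]1ccccc1`

The pair shown is made of two reactions of a single class: each time, from left to right as drawn, a Chapman rearrangement.

The propyl member and the cyanomethyl member share one reacting core. On the left-hand side of each stands an imidate: C1 is double-bonded to N8, which carries a methyl group, and single-bonded to O4, which carries the phenyl ring through its ring carbon C2. On the right-hand side of each stands an amide: N8 carries the methyl group and the phenyl ring, and C1 is double-bonded to O4. The right-hand side has the new bond C2-N8, and C2-O4 is gone. C1-N8 drops to a single bond, and O4-C1 rises to a double bond. The one group that is changed is the substituent on C1: a propyl group in the propyl member, a cyanomethyl group in the cyanomethyl member. On both sides of each reaction this group is bonded to C1 through a methylene carbon. It therefore sits on the atom whose bonds to O4 and N8 change, and C2 lies further off, beyond O4 on the left-hand side and beyond N8 on the right-hand side. In the cyanomethyl member the cyano group stands on that methylene carbon, one atom further from C1.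

Only the kind of energy changes; level and medium stay B3LYP-D3(BJ)/def2-SVP and the gas phase; both reaction energies are defined alike: the difference between the reactant and the product, each at its lowest located minimum, with the left-hand side subtracted; lower means more negative or less positive, and a lower member is named only where the two differ by more than 1.0 kcal/mol; structures are not part of the comparison: reactants and products are those of B3LYP-D3(BJ)/def2-SVP, and so are the harmonic frequencies; each free energy is that of ideal gases at 1 atm and 298.15 K. Taken in electronic energy, the reaction energy is -21.9 kcal/mol in the propyl member's case and -23.1 kcal/mol in the cyanomethyl member's: the cyanomethyl member is lower in reaction energy by 1.2 kcal/mol. In free energy, -21.5 kcal/mol is computed as the reaction energy of the propyl member, -21.2 kcal/mol as that of the cyanomethyl member, 0.3 kcal/mol from each other: no lower member is named. The difference, the cyanomethyl member's reaction energy less the propyl member's, is what a formal exchange would cost or give: the cyanomethyl member's reaction forwards together with the propyl member's backwards. The shifts from electronic energy to free energy are +0.4 kcal/mol (the propyl member) and +1.9 kcal/mol (the cyanomethyl member); the difference between the two changes by 1.5 kcal/mol, from -1.2 kcal/mol to +0.3 kcal/mol. In this class, where 178 pairs of 132 reactions are counted, the median shift of a reaction energy is 1.0 kcal/mol in size, the median change of a difference 0.5 kcal/mol; eight in ten differences change by 0.9 kcal/mol or less; 67 pairs can be ranked in electronic energy, and in free energy the ranking is unchanged in 55, reversed in none and lost, as too close, in 12; the pairs counted for the class include this pair. Given a further pair from this class, no correction is applied: the difference in electronic energy is taken over in free energy, and eight times out of ten that misses by 0.9 kcal/mol or less; of the 67 ranked pairs the ranking survives in 55; a difference changes by 0.5 kcal/mol in the median, a reaction energy on its own shifts by 1.0 kcal/mol: at least twice as much; the counts compare one setting with the other and give no verdict on the harmonic treatment. For this pair the rule is off by 1.5 kcal/mol, a miss outside the 0.9 kcal/mol that covers eight pairs in ten; in electronic energy the lower reaction energy belongs to the cyanomethyl member; in free energy the call is too close.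

How often such an estimate holds was counted on some computed cases of the class; for further cases it may hold less often.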